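`CC(C)(C)Oc1ccc[c:3]([N:5]=[N+:9]=[N-:8])[n:6]1>>CC(C)(C)Oc1ccc[c:3]2[n:5][n:9][n:8][n:6]12`

`c1cc(-c2ccoc2)[n:6][c:3]([N:5]=[N+:9]=[N-:8])c1>>c1cc(-c2ccoc2)[n:6]2[n:8][n:9][n:5][c:3]2c1`

One class holds both reactions shown: taken from left to right as drawn, either one is an azide-tetrazole ring closure.

The tert-butoxy member and the 3-furyl member differ at one place: the ring carbon that carries a tert-butoxy group, bonded through its oxygen, in the one carries a 3-furyl group, bonded through a furan carbon, in the other. The left-hand side of each reaction is a pyridine ring with an azide chain on C3. N5 is the chain atom bonded to C3, N9 is the middle atom and carries a formal plus charge, and N8 is the free end and carries a formal minus charge. N6 is the ring nitrogen bonded to C3. The right-hand side of each reaction is a fused ring system with no formal charges: a five-membered tetrazole ring made up of C3, N5, N9, N8 and N6, which shares C3 and N6 with the six-membered ring. One bond forms, N6-N8, and it closes the new ring; no bond breaks. C3-N5, drawn single on the left, and N9-N8, drawn double on the left, are both ring bonds on the right. On both sides, the changed group stands on the ring carbon bonded to N6, on the side of N6 away from C3. That carbon is a neighbour of N6, and the group is one atom removed from N6.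

What is compared throughout is the electronic reaction energy at B3LYP-D3(BJ)/def2-SVP; one definition serves both members: right-hand side less left-hand side, taken between the reactant and the product, each at its lowest located minimum; a difference of 1.0 kcal/mol or less is too close to call; above that, the lower reaction energy is the more negative or less positive one; the four numbers rest on the structures optimised in the gas phase.

The reaction energies in the gas phase are 8.5 kcal/mol (the tert-butoxy member) and 0.0 kcal/mol (the 3-furyl member); the two differ by 8.5 kcal/mol, with the 3-furyl member the lower.

For the reaction energy in a conductor-like polarizable continuum model of toluene the calculation returns 5.4 kcal/mol for the tert-butoxy member and -2.3 kcal/mol for the 3-furyl member; the 3-furyl member's reaction energy is the lower of the two, by 7.7 kcal/mol.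

Run the 3-furyl member's reaction forwards and the tert-butoxy member's backwards, on paper: the energy of that exchange is the 3-furyl member's reaction energy less the tert-butoxy member's.

From the gas phase to the conductor-like model of toluene, -3.1 kcal/mol is the shift of the tert-butoxy member's reaction energy and -2.3 kcal/mol that of the 3-furyl member's; the difference reads -8.5 kcal/mol in the gas phase and -7.7 kcal/mol in the conductor-like model of toluene and so changes by 0.8 kcal/mol.

From 187 reactions of this class 228 pairs were formed and counted: the median shift of a reaction energy is 3.1 kcal/mol in size, the median change of a difference 0.2 kcal/mol; eight in ten differences change by 0.4 kcal/mol or less; ranking is possible in the gas phase for 61 pairs: in the conductor-like model of toluene the ranking comes out the same in 51, opposite in none, too close to call in 10; the pairs counted for the class include this pair.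

Looking ahead to the next pair of this class, the difference in the conductor-like model of toluene can be put equal to the one in the gas phase, a rule that is off by 0.4 kcal/mol or less eight times out of ten; of the 61 ranked pairs the ranking survives in 51; a difference changes by 0.2 kcal/mol in the median, a reaction energy on its own shifts by 3.1 kcal/mol: at least twice as much; the accuracy of the continuum model is not what these counts test.

This pair's own difference changes by 0.8 kcal/mol between the two settings, outside the rule's 0.4 kcal/mol; in the gas phase as in the conductor-like model of toluene, the lower reaction energy belongs to the 3-furyl member.

How often such an estimate holds was counted on some computed cases of the class; for further cases it may hold less often.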